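Which bonds have to be made and broken in `FC(F)[c:5]1[cH:10]cc[c:11]([O:9][CH2:7][CH:8]=[CH2:6])[cH:2]1>>FC(F)[C:5]1=[CH:10]C=C[C:11](=[O:9])[C@@H:2]1[CH2:6][CH:8]=[CH2:7]`? C2-C6 forms and O9-C7 breaks. One new bond and one lost bond are all the step has of that kind. Six further bonds change their order.

Which atoms do these two bonds join? The chain of C7, C8 and C6 is bonded to O9 through C7, and C6 is the methylene end of its double bond. O9 is bonded to the ring at C11. C11 has two ring neighbours, and the one taken here is C2, which stands between C11 and C5. C5 carries the difluoromethyl group. In the product the chain is bonded to C2 through C6, and C7 has become the methylene end. The chain has thus changed its point of attachment from oxygen to carbon, and its two ends have changed roles.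

What becomes of the remaining bonds? In the chain, C8-C6 drops to a single bond and C7-C8 rises to a double bond. In the ring, C11-O9 rises to a double bond and C2-C11 drops to a single bond. C5-C2 drops to a single bond and C10-C5 rises to a double bond. C2 keeps its hydrogen and ends with four single bonds. The six-membered carbon ring survives as a cyclohexadienone, with a ketone at C11.

What shape do the reacting atoms take on the way? At the saddle point six of the eight labelled atoms form a ring with the shape of a boat: O9, C7, C8, C6, C2 and C11. C5 and C10 stand outside that ring, and so does the bond between them.

How high is the barrier to this step?

No structure was relaxed in a solvent: each number there rests on single points at the gas-phase geometries and is set against the gas phase; energies are electronic, at B3LYP-D3(BJ)/def2-SVP, the barrier counted from the minimum at the reactant end of the path; 0.5 kcal/mol or less counts as about the same. The calculation finds a barrier of 35.7 kcal/mol in the gas phase. In acetonitrile the conductor-like model lowers the barrier by 1.6 kcal/mol and SMD lowers it by 1.1 kcal/mol. In toluene the conductor-like model lowers the barrier by 0.9 kcal/mol and SMD lowers it by 0.6 kcal/mol. Acetonitrile leaves the barrier 0.7 kcal/mol below where toluene leaves it, both in the conductor-like model.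

Charges are IAO charges. The labelled atoms are the ring carbons C2, C5, C10 and C11, the oxygen O9 and the chain carbons C7, C8 and C6; at them C2-C6 forms, O9-C7 breaks, C11-O9, C7-C8 and C10-C5 rise to double bonds, and C2-C11, C8-C6 and C5-C2 drop to single bonds. At the transition state the labelled atoms bear 0.20 e more charge, signs aside, than at the reactant end of the path. In every 100 steps computed alike whose labelled atoms bear over 0.10 e more charge, signs aside, at the transition state, acetonitrile in the conductor-like model lowers the barrier in 71, raises it in 9 and leaves it about the same in 20: this step belongs to the 71 with the lower barrier; in SMD acetonitrile lowers this step's barrier.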